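The question is this: in the step `C[C@@:4]1(c2ccc(Cl)cc2)[CH2:1][C:8](=O)[O:2]1>>C[C:4](c1ccc(Cl)cc1)=[O:2].O=[C:8]=[CH2:1]`, what is each molecule, which bonds between the labelled atoms are gone and which are new, and what sits at the reacting atoms? C4 carries a methyl group and a para-chlorophenyl ring besides its bonds to C1 and O2, and C1 is a methylene carbon next to the carbonyl carbon C8. As drawn, from left to right, this step is a [2+2] cycloreversion of a beta-lactone to a ketene and a carbonyl compound. The reactant `C[C@@:4]1(c2ccc(Cl)cc2)[CH2:1][C:8](=O)[O:2]1` has a four-membered lactone ring of one oxygen and three carbons. C8 holds the carbonyl oxygen and is bound to O2, the ring oxygen of the ester. C1-C4 breaks, and O2-C8 breaks, which takes the ring apart into two molecules. On the product side, C4-O2 rises to a double bond, the carbonyl group of the aryl methyl ketone `C[C:4](=[O:2])c1ccc(Cl)cc1`. The stereocentre drawn at C4 is gone in the ketone, where C4 bears the methyl group, the chlorophenyl ring and the double bond to O2. C1-C8 rises to a double bond in the ketene `[CH2:1]=[C:8]=O`, where C8 stands between the methylene carbon C1 and the carbonyl oxygen. Electronic energies in the gas phase are used throughout; both levels are run on one set of geometries, from B3LYP-D3(BJ)/def2-SVP; by reaction energy is meant the difference between the separate, relaxed molecules of the two sides. For this step the calculation gives a reaction energy of 24.7 kcal/mol at M06-2X/def2-TZVP and of 26.5 kcal/mol at ωB97M-V/def2-TZVP: the reaction energy shifts by +1.8 kcal/mol. Over 167 counted steps of this class, shifts run from +1.0 kcal/mol to +2.1 kcal/mol in eight cases of ten, with a median of +1.6 kcal/mol; this step is among those counted and lies inside that span. As to a further step of the class, the class's rule gives that step's reaction energy at ωB97M-V/def2-TZVP as the one at M06-2X/def2-TZVP plus 1.6 kcal/mol, with a margin of 0.6 kcal/mol, that span's farthest reach from its median; the margin is on the shift between the two levels alone, not on how accurate either level is. Applied to this step, the rule turns 24.7 kcal/mol into 26.3 kcal/mol (plus 1.6 kcal/mol), against 26.5 kcal/mol at ωB97M-V/def2-TZVP, a gap of 0.2 kcal/mol, inside the margin.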